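`O=[c:3]1[o:1][n:2][c:5](-[c:6]2ccccc2Cc2ccccc2)[o:8]1`

Four bonds have to be made or broken, C6-N2, C6-C5, N2-O1 and C3-O8, in `O=[c:3]1[o:1][n:2][c:5](-[c:6]2ccccc2Cc2ccccc2)[o:8]1>>O=[C:3]=[O:1].c1ccc(Cc2cccc[c:6]2[N:2]=[C:5]=[O:8])cc1`.

The step drawn here, read from left to right, is a loss of carbon dioxide from a dioxazolone to an isocyanate (the Lossen type).

What is the molecule on the left? It is a five-membered ring of two carbons, two oxygens and one nitrogen. Going round, the ring atoms are C3, O1, N2, C5 and O8, and O8 is bonded to C3. C3 carries a carbonyl oxygen outside the ring, and C5 carries a benzene ring through C6.

Which molecules stand on the right? There are two of them. One is carbon dioxide, built from C3, O1 and the carbonyl oxygen. The other is an isocyanate, in which C6 is bonded to N2, N2 to C5, and C5 to O8.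

Which bonds are new, and which are gone? C6-N2 is the new bond, and C6-C5 is lost: C6 passes from C5 to N2. N2-O1 breaks and C3-O8 breaks, which parts C3 and O1 from N2, C5 and O8. C5-O8 rises to a double bond, and O1-C3 rises to a double bond.

What sits at the reacting atoms? C6 is a carbon of the benzene ring, and the ring carbon next to it carries a benzyl group, a methylene joined to a second benzene ring. C3 and C5 bear no hydrogen, and N2 bears no substituent in the reactant.

Electronic energies in the gas phase are used throughout; reaction energies are differences between the separate, relaxed molecules of the two sides; the two levels differ in how the energy is computed, not in the structures: the geometries are those of B3LYP-D3(BJ)/def2-SVP.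

From M06-2X/def2-TZVP to ωB97M-V/def2-TZVP this step's reaction energy goes from -41.5 kcal/mol to -38.9 kcal/mol: a shift of +2.6 kcal/mol.

Within the class, over 256 counted steps, the shift has a median of +1.6 kcal/mol, eight of ten from +1.4 kcal/mol to +1.9 kcal/mol; among those counted, this step lies over that span.

On a further step of the class, the estimate of the reaction energy at ωB97M-V/def2-TZVP is the value at M06-2X/def2-TZVP plus 1.6 kcal/mol, with a margin of 0.3 kcal/mol (how far that span reaches from its median); such a margin covers the move from one level to the other and says nothing of the error left at the second.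

Applied to this step, the rule turns -41.5 kcal/mol into -39.9 kcal/mol (plus 1.6 kcal/mol); the value computed at ωB97M-V/def2-TZVP is -38.9 kcal/mol, a gap of 1.0 kcal/mol, outside the margin.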